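Bonds to make and break, read off `C/[CH:1]=[CH:2]/O.C[C:8](C)=[NH:3]>>C[C:8]1(C)[NH:3][C@@H:1](C)[C@@H:2]1O`: C8-C2 and N3-C1 have to be made, C2-C1 drops to a single bond, and C8-N3 drops to a single bond.

The steps of one class all share one pattern of changing bonds between the same elements; in this step a carbon-carbon bond forms, a carbon-nitrogen bond forms, a carbon-carbon double bond becomes a single bond and a carbon-nitrogen double bond becomes a single bond; the members are steps that start from two molecules, taken from a public data set and computed anew.

In the steps of one class the same bonds change and the same ones share an atom; the members have at most 10 non-hydrogen atoms.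

The alkene partner is an enol of propanal, `C/[CH:1]=[CH:2]/O`. Its two alkene carbons are C1 and C2: C1 carries a methyl group and one hydrogen, C2 carries the hydroxy group and one hydrogen, and the methyl and hydroxy groups are drawn trans across the double bond. The other partner, `C[C:8](C)=[NH:3]`, is the imine of acetone. C8 carries two methyl groups, and N3 carries a single hydrogen. Both molecules are neutral as drawn, and they bring eight non-hydrogen atoms between them. The pairing is crosswise: the imine carbon C8 bonds to the hydroxy-bearing C2, and the imine nitrogen N3 bonds to the methyl-bearing C1. At the saddle point the reacting atoms form a ring of four atoms. New in the product is a saturated four-membered ring containing one nitrogen: C8 is now a quaternary carbon, N3 a secondary amine nitrogen, C2 a secondary alcohol carbon, and C1 a ring carbon bonded to nitrogen, with C1 and C2 drawn as defined stereocentres.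

Counted from the separated molecules: electronic energies, gas phase, geometries from B3LYP-D3(BJ)/def2-SVP throughout.

-7.9 kcal/mol: by so much this step's barrier moves from B3LYP/def2-SVP, 77.3 kcal/mol, to B3LYP-D3(BJ)/def2-SVP, 69.4 kcal/mol.

For that change the class's median is -7.2 kcal/mol over 85 steps computed alike; eight of ten lie between -8.4 kcal/mol and -5.9 kcal/mol; this step lies inside that span.

To estimate the barrier at B3LYP-D3(BJ)/def2-SVP of a next step computed alike, take its barrier at B3LYP/def2-SVP, add the median of the class and keep 1.3 kcal/mol as allowance; eight of ten or more of the counted steps lay inside.

With nothing added this step's barriers at B3LYP/def2-SVP and at B3LYP-D3(BJ)/def2-SVP lie 7.9 kcal/mol apart; the class's median added gives a sum of 70.1 kcal/mol, 0.7 kcal/mol away: within the allowance.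

This step belongs to the 85 steps counted.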